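`C[C:1](=[CH2:3])[CH2:7][C:9](C)(C)[CH:2]=O`

Bonds to track in this step, C3-H2 to make, C2-H2 and C9-C7 to break: `C[C:1](=[CH2:3])[CH2:7][C:9](C)(C)[CH:2]=O>>C[C:1]([CH3:3])=[CH2:7].C[C:9](C)=[C:2]=O`. What changes in this step is this: a carbon-hydrogen bond forms, a carbon-carbon bond breaks, a carbon-hydrogen bond breaks, two carbon-carbon single bonds become double bonds and a carbon-carbon double bond becomes a single bond; the class of this step holds steps that start from one molecule, taken from two public data sets and computed anew, that share one pattern of such changes with it. In the steps of one class the same bonds change and the same ones share an atom; the members have at most 10 non-hydrogen atoms.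

The reactant, `C[C:1](=[CH2:3])[CH2:7][C:9](C)(C)[CH:2]=O`, is an open-chain unsaturated aldehyde. Its formyl carbon C2 carries H2 and the oxygen and is bonded to C9. C9 is a quaternary carbon with four carbon neighbours: two methyl groups, C2 and C7. C7 is a methylene that links C9 to C1. C1 bears a methyl group and a double bond to the terminal methylene C3. C2-H2 breaks and C3-H2 forms, which puts the aldehyde hydrogen on the alkene end of the chain. C9-C7 breaks, and this cuts the chain in two. C9-C2 rises to a double bond, C1-C7 rises to a double bond and C1-C3 drops to a single bond. At the saddle point the reacting atoms C1, C3, H2, C2, C9 and C7 form a ring of six atoms. The products are two molecules. One is isobutene, `[CH2:7]=[C:1](C)[CH3:3]`, whose new double bond lies between C1 and C7 and whose C3 is now a methyl carbon bearing the former H2. The other is dimethylketene, `C[C:9](C)=[C:2]=O`, in which C2 is bonded to C9 and the oxygen alone, each by a double bond.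

Both barriers count from the minimum at the reactant end of the path, at B3LYP-D3(BJ)/def2-SVP, with geometries and harmonic frequencies of that level, as an ideal gas at 298.15 K and 1 atm; in this class one molecule passes through the saddle point. A Gibbs free energy of activation adds to the electronic barrier the changes in zero-point energy, thermal enthalpy and, times minus the temperature, entropy. A correction of -3.8 kcal/mol leads from this step's barrier of 63.2 kcal/mol in electronic energy to 59.4 kcal/mol in free energy. Counted over 41 of the class's steps, the correction has a median of -3.9 kcal/mol; the middle four fifths reach from -5.4 kcal/mol to -2.7 kcal/mol; the step told here lies inside that range. To estimate a further step of this class, take 3.9 kcal/mol off its electronic barrier and expect to be within 1.5 kcal/mol, as for at least four in five counted steps. Applied here the rule yields 59.3 kcal/mol, the calculation 59.4 kcal/mol; that leaves 0.1 kcal/mol, which is inside the margin. B3LYP-D3(BJ)/def2-SVP puts this step's electronic barrier too low: on the same geometries ωB97M-V/def2-TZVP gives 73.1 kcal/mol.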